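The forecaster thought first of a cycloaddition in which a three-atom unit closes onto a carbon-carbon double bond. The structures as drawn say what has to happen. Partner A is `C=C[C:7]#[N+:6][O-:2]`, which bears O2, N6 and C7, and partner B is `C[C:1]1=[CH:9]CCCC1=O`, which bears C1 and C9. The whole change reads `C=C[C:7]#[N+:6][O-:2].C[C:1]1=[CH:9]CCCC1=O>>C=C[C:7]1=[N:6][O:2][C@H:9]2CCCC(=O)[C@@:1]12C`. The bonds C7-C1 and O2-C9 form. Nothing is broken outright. C7 carries a vinyl group, C1 carries a methyl group and stands next to the ring carbonyl, and C9 bears a hydrogen. The product `C=C[C:7]1=[N:6][O:2][C@H:9]2CCCC(=O)[C@@:1]12C` has a new five-membered ring joined to the six-membered ketone ring along C1-C9, and C1 is left with four carbon neighbours.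

On the barrier, the forecaster reasoned that C1, already bearing the methyl group and the carbonyl carbon, would be an awkward place to build a fully substituted carbon. The forecaster also argued that the vinyl group would spread out the electrons of the three-atom unit and should make it somewhat less reactive. Both effects were expected to push the barrier above what the forecaster assumed for additions to unsubstituted alkenes. On the geometry, the forecaster reasoned that the carbon end of the three-atom unit would bond ahead of the oxygen end, since it thought the carbon carries the larger orbital coefficient. It reasoned as well that the substitution at C1 should stretch the new carbon-carbon contact somewhat, and that the oxygen contact would still be the longer of the two. On the position of the saddle point, the forecaster argued that a strong release of energy should go with a transition state close to the reactants, with both new bonds expected to be long still.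

The optimised saddle point is a ring of five reacting atoms, O2, N6, C7, C1 and C9, and it has a single imaginary frequency of 410i cm-1. On the carbon side, the structure has a C7-C1 distance of 2.23 Å at the transition state. The forecast of 2.25 Å for C7-C1 came out 0.02 Å too long, which counts as a hit. On the oxygen side, the same structure has an O2-C9 distance of 2.20 Å. For this second contact, the forecast of 2.40 Å for O2-C9 came out 0.20 Å too long. For scale, the finished ring shows a C7-C1 distance of 1.53 Å at the product end of the path and an O2-C9 distance of 1.46 Å.

How far have the bonds come at that point? A convention is needed for this: charges are IAO charges and bond orders are Wiberg bond orders in the IAO basis, at B3LYP-D3(BJ)/def2-SVP. By that count, the bond order of C7-C1 at the transition state, 0.28, and that of O2-C9, 0.27, are about the same. The bonds already present in the partners have answered too, with a bond order of 2.05 for C7-N6 at the transition state, a bond order of 1.48 for C1-C9 and a bond order of 1.38 for N6-O2. As a share of the whole change, the two forming bonds have made 29% of their change in bond order on average. The motion at the saddle point is divided in its own way: of the stretching of the two forming bonds in the imaginary mode, C7-C1 makes up 60%. As for the course of the path, along the path the bonds change in one stage. On the place of the saddle point along it, the blind forecast that the transition state would be early holds: the transition state is early.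

The energies remain, and they too need a convention: unless something else is named, an energy here is an enthalpy at ωB97M-V/def2-TZVP on geometries from B3LYP-D3(BJ)/def2-SVP in the gas phase, and a barrier is counted from the separated molecules. The frontier orbitals of the two partners can be set against each other in both directions, and the gap from the HOMO of partner A to the LUMO of partner B at B3LYP-D3(BJ)/def2-SVP, 5.4 eV, is larger than the gap from the HOMO of partner B to the LUMO of partner A at B3LYP-D3(BJ)/def2-SVP, 5.0 eV. The cost of reaching the saddle-point shapes is divided unevenly, in that the electronic distortion energy of partner B at B3LYP-D3(BJ)/def2-SVP in the gas phase, 6.1 kcal/mol, is smaller than that of partner A, 21.9 kcal/mol. Against this cost stands an electronic interaction energy of -21.2 kcal/mol between the two distorted partners at the transition state at B3LYP-D3(BJ)/def2-SVP in the gas phase. On the geometry's own surface the climb comes out as a 6.7 kcal/mol barrier in electronic energy above the separated molecules at B3LYP-D3(BJ)/def2-SVP in the gas phase. For the step as a whole the calculation finds a reaction energy of -43.6 kcal/mol in enthalpy between the separate, relaxed molecules of the two sides at ωB97M-V/def2-TZVP//B3LYP-D3(BJ)/def2-SVP in the gas phase. The saddle point itself stands behind an 11.5 kcal/mol barrier in enthalpy above the separated molecules at ωB97M-V/def2-TZVP//B3LYP-D3(BJ)/def2-SVP in the gas phase. The blind forecast of 17.0 kcal/mol for the barrier in enthalpy above the separated molecules at ωB97M-V/def2-TZVP//B3LYP-D3(BJ)/def2-SVP in the gas phase came out 5.5 kcal/mol too high.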